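`C[C:8](C)=[CH:10][N+](=O)[O-].C[C:9](=[O:5])[O:3][OH:4]`

Notes to self: one saddle point, several barriers. C8 carries two methyl groups and C10 carries a nitro group and one hydrogen, with a double bond between them. In the peracid, O4 bears H4 and is linked through O3 to C9, and C9 also carries the carbonyl oxygen O5 and a methyl group. The reaction as drawn: `C[C:8](C)=[CH:10][N+](=O)[O-].C[C:9](=[O:5])[O:3][OH:4]>>C[C:8]1(C)[C@H:10]([N+](=O)[O-])[O:4]1.C[C:9]([OH:5])=[O:3]`. As drawn, from left to right, this step is an epoxidation of an alkene by a peracid (the Prilezhaev reaction).

Reading the drawing, C8-O4 and C10-O4 form, O4-O3 and O4-H4 break, and H4-O5 forms. The forecaster reasoned that the two new carbon-oxygen bonds and the strong oxygen-hydrogen bond would outweigh the loss of the weak oxygen-oxygen bond and one oxygen-hydrogen bond. It expected the step to run strongly downhill. For the barrier, the pi electrons of the alkene should attack the peracid oxygen. The forecaster thought the two methyl groups would donate electron density to the double bond. It judged that the nitro group would deplete the pi system and outweigh the methyl groups. The forecaster expected a barrier above that of a simple alkylated alkene, but one that would not shut the reaction down.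

Now the energies: unless something else is named, barriers are counted from the separated molecules and given in electronic energy, in the gas phase, at ωB97M-V/def2-TZVP//B3LYP-D3(BJ)/def2-SVP. The calculation gives a barrier of 27.6 kcal/mol above the separated molecules, in electronic energy at ωB97M-V/def2-TZVP//B3LYP-D3(BJ)/def2-SVP in the gas phase. On the height of this climb, the blind forecast of 22.0 kcal/mol for the barrier in electronic energy above the separated molecules at ωB97M-V/def2-TZVP//B3LYP-D3(BJ)/def2-SVP in the gas phase lies 5.6 kcal/mol under the calculated value.

Next, the same geometries under other methods. One set of structures, the saddle point and the minima on both sides as optimised at B3LYP-D3(BJ)/def2-SVP, gives a barrier in electronic energy above the separated molecules in the gas phase of 15.7 kcal/mol at B3LYP-D3(BJ)/def2-SVP, 18.2 kcal/mol at B3LYP-D3(BJ)/def2-TZVP, 19.0 kcal/mol at PBE0-D3(BJ)/def2-SVP, 25.0 kcal/mol at ωB97X-D/6-311+G(d,p) and 27.6 kcal/mol at ωB97M-V/def2-TZVP. Now each shift against the geometry's own level. Going from B3LYP-D3(BJ)/def2-SVP to B3LYP-D3(BJ)/def2-TZVP//B3LYP-D3(BJ)/def2-SVP, in electronic energy in the gas phase, raises the barrier, counted from the separated molecules, by 2.5 kcal/mol. Likewise, going from B3LYP-D3(BJ)/def2-SVP to PBE0-D3(BJ)/def2-SVP//B3LYP-D3(BJ)/def2-SVP, in electronic energy in the gas phase, raises the barrier, counted from the separated molecules, by 3.3 kcal/mol. And going from B3LYP-D3(BJ)/def2-SVP to ωB97X-D/6-311+G(d,p)//B3LYP-D3(BJ)/def2-SVP, in electronic energy in the gas phase, raises the barrier, counted from the separated molecules, by 9.3 kcal/mol.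

Solvent models come last. The barrier, counted from the separated molecules, moves by 0.0 kcal/mol on the way from the gas phase into a conductor-like polarizable continuum model of toluene, at B3LYP-D3(BJ)/def2-SVP, in electronic energy: the two values count as about the same. Then the barrier, counted from the separated molecules, moves by 0.9 kcal/mol on the way from the gas phase into the SMD (solvation model based on density) continuum model of toluene, at B3LYP-D3(BJ)/def2-SVP, in electronic energy: the two values count as about the same. Next, the barrier, counted from the separated molecules, moves by 0.1 kcal/mol on the way from the gas phase into a conductor-like polarizable continuum model of acetonitrile, at B3LYP-D3(BJ)/def2-SVP, in electronic energy: the two values count as about the same. And the barrier, counted from the separated molecules, moves by 0.4 kcal/mol on the way from the gas phase into the SMD (solvation model based on density) continuum model of acetonitrile, at B3LYP-D3(BJ)/def2-SVP, in electronic energy: the two values count as about the same.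

Now where the step leads. The path ends with a reaction energy of -56.2 kcal/mol between the minima at the two ends of the path, in electronic energy at ωB97M-V/def2-TZVP//B3LYP-D3(BJ)/def2-SVP in the gas phase. The same path shows a reaction energy of -55.4 kcal/mol between the minima at the two ends of the path, in electronic energy at B3LYP-D3(BJ)/def2-SVP in the gas phase. The two sides give a reaction energy of -51.6 kcal/mol between the separate, relaxed molecules of the two sides, in electronic energy at ωB97M-V/def2-TZVP//B3LYP-D3(BJ)/def2-SVP in the gas phase. The blind forecast of -52.0 kcal/mol for the reaction energy in electronic energy between the separate, relaxed molecules of the two sides at ωB97M-V/def2-TZVP//B3LYP-D3(BJ)/def2-SVP in the gas phase lies 0.4 kcal/mol under the calculated value and counts as a hit.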